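`O=[C:12]1[NH:8][CH:13]=[CH:1][CH2:6]1>>[O-][C:12]1=[CH:6][CH2:1][CH:13]=[NH+:8]1` is the first reaction of this case, and `C[C:11](=[C:4](N)N)/[CH:10]=[CH:3]\N>>C[C:11]1=[CH:10][CH:3](N)[C:4]1(N)N` is the second. Do the barriers of a hydrogen shift from carbon to carbon in a five-membered lactam and of the closure of an amino-substituted diene to a cyclobutene lie near each other, in electronic energy and again in free energy?

The first reaction starts from `O=[C:12]1[NH:8][CH:13]=[CH:1][CH2:6]1`, a ring of five atoms. Going round the ring, the carbonyl carbon C12 is bonded to the nitrogen N8, N8 to C13, C13 to C1, C1 to C6, and C6 back to C12. C12 bears the doubly bonded oxygen outside the ring. N8 bears one hydrogen. C13 and C1 are the two ends of the ring's carbon-carbon double bond and bear one hydrogen each. C6 is a methylene carbon between the double bond and the carbonyl group, and one of its two hydrogens is H6. Five bonds to hydrogen can be counted in this molecule: two at C6, one at C1, one at C13 and one at N8.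

H6 is the atom that moves. C6-H6 breaks and C1-H6 forms, and C1 is the direct neighbour of C6 in the ring. The remaining drawn changes run round the ring and out to the oxygen: C12-C6 rises to a double bond, C1-C13 drops to a single bond, C13-N8 rises to a double bond, and the carbon-oxygen bond drops to a single bond. The product `[O-][C:12]1=[CH:6][CH2:1][CH:13]=[NH+:8]1` keeps the five-membered ring and all of its atoms. C1 is now the methylene carbon, and C6 bears one hydrogen and is doubly bonded to C12. The oxygen on C12 is drawn singly bonded with a negative formal charge. N8, still with its hydrogen, is drawn with a positive formal charge and a double bond to C13. What is there at the end and was absent at the start is a pair of opposite formal charges within one molecule, on the oxygen and on N8. The count of bonds to hydrogen is five again.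

The second reaction starts from an open chain, `C[C:11](=[C:4](N)N)/[CH:10]=[CH:3]\N`. Four carbons carry its two double bonds: C4 is doubly bonded to C11, C11 is singly bonded to C10, and C10 is doubly bonded to C3. C4 bears two amino groups, C11 a methyl group, C10 one hydrogen, and C3 one hydrogen and the third amino group. Eleven bonds to hydrogen can be counted: three in the methyl group, one at C10, one at C3, and two in each of the three amino groups.

Here the two ends of the chain meet. C4-C3 forms, and it is the one new bond of the drawing. C4-C11 drops to a single bond, C11-C10 rises to a double bond, and C10-C3 drops to a single bond. The product `C[C:11]1=[CH:10][CH:3](N)[C:4]1(N)N` is a ring of four carbons, a cyclobutene, with its double bond between C11 and C10. The methyl group stays on C11, C4 keeps its two amino groups, and C3 keeps its hydrogen and its amino group. In the calculation the reacting atoms C4, C11, C10 and C3 form a ring of four at the transition state. What is there at the end and was absent at the start is the ring itself. Every hydrogen remains on the atom that bore it at the start.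

Read off the drawings, the two reactions are alike in several respects. Each rearranges the atoms of one molecule and adds or removes none. Each moves double bonds along a run of adjacent atoms. Each has a nitrogen attached to a carbon of a double bond at the start. They part in many respects too. One has a ring throughout, the other makes its ring. One ends with formal charges, the other is drawn uncharged on each side. One contains an oxygen and a single nitrogen, the other three nitrogens and a methyl group. One trades an old single bond for a new one, the other makes a single bond and gives up none. The drawings show connectivity and formal charges, and nothing beyond these is read from them. On the number of molecules and on the part that hydrogen takes, one or more of the bonds that form or break in the first reaction end at a hydrogen atom, in the second reaction none does; both start from one molecule and end as one.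

The level is ωB97M-V/def2-TZVP on geometries from B3LYP-D3(BJ)/def2-SVP in the gas phase throughout; each barrier is counted from the minimum at the reactant end of the path. Zero-point and thermal terms come from a frequency calculation at B3LYP-D3(BJ)/def2-SVP, at 298.15 K. For the first reaction, in kcal/mol: 54.0 in electronic energy, 51.4 with zero-point energy, 51.2 as an enthalpy, 51.6 as a free energy (harmonic, 1 atm), 51.6 as a free energy (low modes after Grimme, 1 M). The barrier of the second reaction, kind by kind, in kcal/mol: 53.6 (electronic energy), 52.1 (with zero-point energy), 51.7 (enthalpy), 52.6 (free energy, harmonic, 1 atm), 52.4 (free energy, low modes after Grimme, 1 M). A move of the standard state from 1 atm to 1 M changes neither free-energy barrier: one species goes in and one saddle point comes out in each reaction. The low modes' treatment after Grimme moves the first reaction's barrier by 0.0 and the second's by -0.2 kcal/mol in the last step, apart from the standard state.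

For the lactam's hydrogen shift and the diene's ring closure, with zero-point energy the first reaction's barrier changes by -2.6 and the second reaction's by -1.5 kcal/mol: the lower step, by 1.1 kcal/mol, is the first reaction's. With the bonds to hydrogen counted off the two drawings, above 2,500 cm-1 the first reaction has five modes in the reactant and four at the saddle point, the second eleven and eleven; in both the first count equals the number of bonds to hydrogen atoms; C6-H6, the one bond to hydrogen that breaks in the first reaction, stands beside one such mode that is missing at its saddle point; the second reaction has no bond to hydrogen that breaks and keeps every such mode. Within the hydrogen shift and within the ring closure alike, the first reaction's zero-point step has -4.1 from the modes above 2,500 cm-1 and +1.5 kcal/mol from all other modes together, the second's -0.8 and -0.7 kcal/mol: the part of the modes above 2,500 cm-1 is the lower in the first reaction, by 3.3 kcal/mol. Hydrogen shift and carbon-carbon ring closure make up the pair at hand: in this pair, as in 79 of 100 of its kind, the lower zero-point step is that of the reaction with a hydrogen among the atoms whose bonds form or break. The modes above 2,500 cm-1 are the stretches of the bonds to hydrogen; in the first reaction the hydrogen whose bond breaks has no such stretch at the saddle point, and that stretch's zero-point energy comes off the barrier. The lactam's hydrogen goes from one ring carbon to its neighbour: among the 830 reactions from one molecule, where a hydrogen goes from carbon to carbon, the zero-point step has a median of -3.7 and its first and last tenth at -5.2 and -2.7 kcal/mol: the first reaction's, -2.6 kcal/mol, lies above the last. In the diene's closure the four reacting atoms are all carbons: -1.5 kcal/mol is the second reaction's zero-point step; the 2,894 reactions from one molecule with no hydrogen among the atoms whose bonds form or break, whose changing bonds close a ring of four, have a median of -1.9, with the first tenth at -3.3 and the last at -0.8 kcal/mol: it lies between the two tenths. For the hydrogen shift and the ring closure set side by side, the two barriers lie within 1.0 kcal/mol of each other at both ends of the series, in electronic energy and in free energy (low modes after Grimme, 1 M).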